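`COc1ccc([C:7](=O)[O:8]/[C:2](C)=[N:9]/C)cc1>>COc1ccc([C:7](=O)[N:9](C)[C:2](C)=[O:8])cc1`

`CC(C)(C)[C:7](=O)[O:8]/[C:2](C)=[N:9]/C>>CC(C)(C)[C:7](=O)[N:9](C)[C:2](C)=[O:8]`

Taken from left to right as drawn, the one reaction is a Mumm rearrangement and so is the other.

The two members differ in one group, the group on C7: a 4-methoxyphenyl ring in the 4-methoxyphenyl member and a tert-butyl group in the tert-butyl member. On the left-hand side of each reaction stands a single molecule in which C7 is a carbonyl carbon bound through O8 to C2, and C2 carries a methyl group and a double bond to N9, which bears a methyl group of its own. On the right-hand side stands a single isomeric molecule in which N9 carries both C7 and C2 beside its methyl group. Between the two sides of both reactions, N9-C7 is a new bond, O8-C7 is lost, C2-O8 rises to a double bond and C2-N9 drops to a single bond. The changed group stands directly on C7 on both sides, on an atom whose bonds change: on the left-hand side C7 links it to O8, on the right-hand side to N9. In the tert-butyl member the atom attached to C7 is a carbon with three methyl groups. In the 4-methoxyphenyl member that atom is a ring carbon, and the methoxy group stands at the ring position opposite it.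

Neither the kind of energy nor the level changes: each number is an electronic reaction energy at B3LYP-D3(BJ)/def2-SVP; right-hand side less left-hand side, taken between the reactant and the product, each at its lowest located minimum: that is either member's reaction energy; the four numbers rest on the structures optimised in the gas phase; two reaction energies within 1.0 kcal/mol of each other are too close to call; otherwise the more negative one is named as the lower. In the gas phase, -15.8 kcal/mol is computed as the reaction energy of the 4-methoxyphenyl member, -11.9 kcal/mol as that of the tert-butyl member; the 4-methoxyphenyl member's reaction energy is the lower of the two, by 3.9 kcal/mol. Taken in a conductor-like polarizable continuum model of acetonitrile, the reaction energy is -16.3 kcal/mol in the 4-methoxyphenyl member's case and -12.2 kcal/mol in the tert-butyl member's: the 4-methoxyphenyl member is lower in reaction energy by 4.1 kcal/mol. Subtracting the 4-methoxyphenyl member's reaction energy from the tert-butyl member's gives the energy of a formal exchange: the tert-butyl member's reaction forwards, the 4-methoxyphenyl member's backwards. Between the gas phase and the conductor-like model of acetonitrile the shifts in reaction energy are -0.5 kcal/mol for the 4-methoxyphenyl member, -0.3 kcal/mol for the tert-butyl member; that takes the difference from +3.9 kcal/mol to +4.1 kcal/mol: a change of 0.2 kcal/mol. From 109 reactions of this class 136 pairs were formed and counted: a reaction energy shifts by 0.9 kcal/mol in the median, a difference by 0.7 kcal/mol (sizes only); eight in ten differences change by 1.2 kcal/mol at most; a lower member is named in the gas phase in 96 pairs; in the conductor-like model of acetonitrile that member stays lower in 92, gives way in none, and the call is too close in 4; this pair was itself counted. For one more pair from the class, take the difference in the conductor-like model of acetonitrile to be its value in the gas phase: within 1.2 kcal/mol of that value eight times out of ten; of the 96 ranked pairs the ranking survives in 92; one reaction energy alone shifts by 0.9 kcal/mol in the median, more than the 0.7 kcal/mol of a difference but short of double; the accuracy of the continuum model is not what these counts test. Held against that rule, this pair's difference changes by 0.2 kcal/mol, within the rule's 1.2 kcal/mol; the ranking is the same both times: the 4-methoxyphenyl member lies lower in the gas phase and in the conductor-like model of acetonitrile.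

How often such an estimate holds was counted on some computed cases of the class; for further cases it may hold less often.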